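The bonds that have to be made in `CC[C:3]#[N+:7][CH2-:4].C[C:8]#[C:2]C(F)F>>CC[C:3]1=[N:7][CH2:4][C:8](C)=[C:2]1C(F)F` are C3-C2 and C4-C8, and no sigma bond between the reacting atoms breaks. The step drawn here, read from left to right, is a 1,3-dipolar cycloaddition of a nitrile ylide to an alkyne. The ylide `[CH2-:4][N+:7]#[C:3]CC` carries an ethyl group on C3, which is joined by a triple bond to N7. N7 bears the formal positive charge and is singly bonded to C4, a methylene end with the formal negative charge. The alkyne `C[C:8]#[C:2]C(F)F` has its triple bond between C8 and C2: C8 bears a methyl group and C2 bears a difluoromethyl group. The new bond C3-C2 joins the ethyl-bearing carbon to the difluoromethyl-bearing carbon, and the new bond C4-C8 joins the methylene end to the methyl-bearing carbon. In the product `CC[C:3]1=[N:7][CH2:4][C:8](C)=[C:2]1C(F)F` these two bonds close a five-membered ring of C3, N7, C4, C8 and C2 with no formal charges. C2-C8 drops to a double bond. The carbon-nitrogen triple bond of the ylide becomes a ring double bond. Gas phase, electronic energies, barriers from the complex of the two partners; the geometries come from B3LYP-D3(BJ)/def2-SVP. This step's barrier is 8.6 kcal/mol at B3LYP-D3(BJ)/def2-SVP and 8.7 kcal/mol at B3LYP-D3(BJ)/def2-TZVP: it moves by +0.1 kcal/mol. Among the 61 steps of its class computed alike the median move is +0.4 kcal/mol; between -0.1 kcal/mol and +0.6 kcal/mol lie eight of ten: this step lies inside that span. The class's median move is small, +0.4 kcal/mol, so it is the allowance that counts; the barrier at B3LYP-D3(BJ)/def2-TZVP of a next step computed alike is estimated by its barrier at B3LYP-D3(BJ)/def2-SVP with the class's median added, give or take 0.5 kcal/mol: the sum lay that near in eight of ten or more of the steps counted. With nothing added this step's barriers at B3LYP-D3(BJ)/def2-SVP and at B3LYP-D3(BJ)/def2-TZVP lie 0.1 kcal/mol apart; the median puts the sum at 9.0 kcal/mol, a distance of 0.3 kcal/mol: within the allowance; on this step the median added makes the miss larger, not smaller. This step is itself among the 61 steps counted.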